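I begin with what the forecaster had in hand. It saw the two structures, the bonds that change, the level, the medium and the question asked. It saw no number of the calculation: no energy, no length, no bond order.

The step on the page is `C=C/[CH:3]=[CH:7]\[CH:1]=[C:4](\F)[CH2:8]C(=O)OC>>C=C[CH2:3]/[CH:7]=[CH:1]\[C:4](F)=[CH:8]\C(=O)OC`.

As drawn, from left to right, this step is a [1,5]-sigmatropic hydrogen shift.

I read the left side from the vinyl end. The vinyl group sits on C3. C3 is double-bonded to C7. C7 is singly bonded to C1. C1 is double-bonded to C4, and C4 carries the fluorine. C4 is singly bonded to C8. C8 carries H8, one further hydrogen and the ester group. The chain runs C3, C7, C1, C4, C8: five carbons. H8 goes from one end of that chain to the other.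

Now the right side. The former H8 sits on C3. C7 and C1 share a double bond. C4 and C8 share a double bond. I commit to that reading and list the changes. H8-C8 breaks. H8-C3 forms. C7-C3 drops to a single bond. C4-C1 drops to a single bond. C1-C7 rises to a double bond. C8-C4 rises to a double bond. The path asked about is the one with the ester carbonyl s-trans to the forming C8-C4 double bond.

Now the forecaster's line of thought. The forecaster reasoned that the ester on C8 would make H8 easier to detach. The forecaster judged that the fluorine on C4 would do little to the barrier. The forecaster mistakenly assumed that the s-trans path would hold the two double bonds extended around C7-C1, but s-trans here describes the ester carbonyl, and the shift needs the diene folded. It reasoned that the extended shape could not bring C3 and C8 into a compact arrangement. It reasoned that in that shape H8 would have to bridge a longer gap with poorer overlap. On that assumption the forecaster expected this transition state to lie well above a folded one. It expected H8 to sit roughly midway between C8 and C3, somewhat closer to C8. The forecaster reasoned that bond making and bond breaking would be balanced, and that the transition state would be central.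

I turn to the calculation now. What follows is electronic energy at B3LYP-D3(BJ)/def2-SVP in the gas phase wherever nothing else is named, with each barrier counted from the reactant at its lowest located minimum. The saddle point comes with a single imaginary frequency of 1568i cm-1. The path runs in one stage.

How high is it? The calculation gives a barrier of 40.3 kcal/mol in electronic energy above the reactant at its lowest located minimum at B3LYP-D3(BJ)/def2-SVP in the gas phase. The blind forecast of 39.0 kcal/mol for the barrier in electronic energy above the reactant at its lowest located minimum at B3LYP-D3(BJ)/def2-SVP in the gas phase came out 1.3 kcal/mol too low, which counts as a hit. For the step as a whole, the computed value is a 5.5 kcal/mol reaction energy in electronic energy between the separate, relaxed molecules of the two sides at B3LYP-D3(BJ)/def2-SVP in the gas phase.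

I go to the atoms around H8. The bond that breaks comes next. In the optimised structures I find an H8-C8 distance of 1.10 Å at the reactant end of the path and an H8-C8 distance of 1.46 Å at the transition state. The forecast of 1.38 Å for H8-C8 came out 0.08 Å too short, which counts as a hit.

Then the other carbon. The path ends with an H8-C3 distance of 1.10 Å at the product end of the path, and the saddle point has an H8-C3 distance of 1.42 Å at the transition state. The forecast of 1.50 Å for H8-C3 came out 0.08 Å too long, which counts as a hit. I set the two distances side by side. H8-C3 at the transition state, 1.42 Å, is shorter than H8-C8, 1.46 Å.

Now the motion and the electrons. By bond order is meant the Wiberg bond order in the IAO basis, by charge the IAO charge. Along the path H8-C8 and H8-C3 change together. Of the stretching of the two forming and breaking bonds in the imaginary mode, H8-C3 makes up 51%. The migrating atom carries H8 with a charge of 0.18 e at the reactant end of the path and H8 with a charge of 0.17 e at the transition state. The receiving carbon has C3 with a charge of -0.14 e at the reactant end of the path and C3 with a charge of -0.22 e at the transition state.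

Next I ask how far each bond has come. Around the migrating atom I read a bond order of 0.45 for H8-C3 and a bond order of 0.43 for H8-C8. Along the chain the calculation shows a bond order of 1.30 for C8-C4 and a bond order of 1.48 for C1-C7. The neighbouring bonds have a bond order of 1.40 for C4-C1 and a bond order of 1.30 for C7-C3. H8-C3 has covered 48% of the way to its product bond order. H8-C8 has covered 54% of the way to its product bond order. On average the two forming and breaking bonds stand at 51% of their change in bond order.

One question remains: where the saddle point stands on the path. The blind forecast that the transition state would be central holds: the transition state is central.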